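`C[C:9](C)(/[CH:2]=[CH:8]/c1cccc(Cl)c1)[O:1][C:4]#[N:3]`

Start with what sits on the reacting atoms. C9 carries two methyl groups and the oxygen O1. O1 carries the cyano group, with C4 triple-bonded to N3. C9 is joined to C2, and C2 is double-bonded to C8. C8 carries a phenyl ring with a chlorine in the meta position. Here is the step as drawn: `C[C:9](C)(/[CH:2]=[CH:8]/c1cccc(Cl)c1)[O:1][C:4]#[N:3]>>C[C:9](C)=[CH:2][C@H:8](c1cccc(Cl)c1)[N:3]=[C:4]=[O:1]`.

As drawn, from left to right, this step is a [3,3]-sigmatropic rearrangement of an allylic cyanate or thiocyanate to an isocyanate or isothiocyanate.

Which bonds must change? N3-C8 forms and O1-C9 breaks in the same step. C9-C2 and O1-C4 rise to double bonds, C2-C8 drops to a single bond, and C4-N3 drops from a triple to a double bond. At the transition state the reacting atoms form a ring of six atoms.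

What would you predict from the structures alone? The forecaster reasoned that a linear and polar cyanate arm should make the step easy. It reasoned that the two methyl groups on C9 should ease cleavage of the carbon-oxygen bond further. And the energy of the whole step? The forecaster argued that the isocyanate unit should be considerably more stable than the oxygen-bound cyano group. It expected the new trisubstituted alkene to help as well. It expected the lost conjugation between ring and alkene to temper that gain slightly.

Now to the calculation. What follows is electronic energy at ωB97M-V/def2-TZVP on geometries from B3LYP-D3(BJ)/def2-SVP in the gas phase, with each barrier counted from the reactant at its lowest located minimum, wherever nothing else is named.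

How high is the saddle point? The calculation finds a barrier that comes to 15.2 kcal/mol above the reactant at its lowest located minimum, in electronic energy at ωB97M-V/def2-TZVP//B3LYP-D3(BJ)/def2-SVP in the gas phase. The blind forecast of 22.0 kcal/mol for the barrier in electronic energy above the reactant at its lowest located minimum at ωB97M-V/def2-TZVP//B3LYP-D3(BJ)/def2-SVP in the gas phase lies 6.8 kcal/mol over the calculated value.

But which barrier do you mean? Take zero-point energy next: the step has a barrier that comes to 14.0 kcal/mol above the reactant at its lowest located minimum, in electronic energy with zero-point energy at ωB97M-V/def2-TZVP//B3LYP-D3(BJ)/def2-SVP in the gas phase. Enthalpy gives a barrier that comes to 14.0 kcal/mol above the reactant at its lowest located minimum, in enthalpy at ωB97M-V/def2-TZVP//B3LYP-D3(BJ)/def2-SVP in the gas phase. And free energy? The harmonic treatment gives a barrier that comes to 14.8 kcal/mol above the reactant at its lowest located minimum, in free energy (harmonic, 1 atm) at ωB97M-V/def2-TZVP//B3LYP-D3(BJ)/def2-SVP in the gas phase.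

The treatment of low modes after Grimme gives each vibration an entropy between that of a harmonic oscillator and that of a free rotor, closer to the rotor the softer the vibration, while zero-point energy and enthalpy stay harmonic. With that treatment you get a barrier that comes to 14.3 kcal/mol above the reactant at its lowest located minimum, in free energy (low modes after Grimme, 1 atm) at ωB97M-V/def2-TZVP//B3LYP-D3(BJ)/def2-SVP in the gas phase.

Now switch the standard state. The harmonic route then gives a barrier that comes to 14.8 kcal/mol above the reactant at its lowest located minimum, in free energy (harmonic, 1 M) at ωB97M-V/def2-TZVP//B3LYP-D3(BJ)/def2-SVP in the gas phase. The route after Grimme gives a barrier that comes to 14.3 kcal/mol above the reactant at its lowest located minimum, in free energy (low modes after Grimme, 1 M) at ωB97M-V/def2-TZVP//B3LYP-D3(BJ)/def2-SVP in the gas phase.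

From where do you count? The path's own starting minimum gives a barrier that comes to 15.2 kcal/mol above the minimum at the reactant end of the path, in electronic energy at ωB97M-V/def2-TZVP//B3LYP-D3(BJ)/def2-SVP in the gas phase.

Where does the step lead? The step has a reaction energy of -20.9 kcal/mol between the reactant and the product, each at its lowest located minimum, in electronic energy at ωB97M-V/def2-TZVP//B3LYP-D3(BJ)/def2-SVP in the gas phase. The path has a reaction energy of -20.9 kcal/mol between the minima at the two ends of the path, in electronic energy at ωB97M-V/def2-TZVP//B3LYP-D3(BJ)/def2-SVP in the gas phase. The same path also carries a reaction energy of -24.5 kcal/mol between the minima at the two ends of the path, in electronic energy at B3LYP-D3(BJ)/def2-SVP in the gas phase. The blind forecast of -15.0 kcal/mol for the reaction energy in electronic energy between the reactant and the product, each at its lowest located minimum at ωB97M-V/def2-TZVP//B3LYP-D3(BJ)/def2-SVP in the gas phase lies 5.9 kcal/mol over the calculated value.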